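`C=[C:7]1[O:8][C:6](=O)[C@@:1]1(C)COC(C)=O`

Start at C1 in `C=[C:7]1[O:8][C:6](=O)[C@@:1]1(C)COC(C)=O>>C=[C:7]=[O:8].CC(=O)OC[C:1](C)=[C:6]=O`: it carries a methyl group and an acetoxymethyl group, which gives it four carbon neighbours and no hydrogen. The ester of that side chain stands one methylene away from C1. The two other carbon neighbours of C1 are ring atoms. C6 bears a carbonyl oxygen, and C7 bears an exocyclic methylene, a plain end with two hydrogens on it. O8 links C6 to C7. The reactant is a lactone with a four-membered ring, and one oxygen is a member of that ring.

The ring comes apart on two opposite sides in one step: C1-C7 breaks and C6-O8 breaks. C7 and O8 leave as one fragment, C1 and C6 as the other. C1-C6 rises to a double bond, and O8-C7 rises to a double bond. Each fragment is a ketene: C7 now bears a double bond to its methylene carbon and another to O8, and C6 now bears a double bond to C1 and another to its own oxygen.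

54 reactions that we have computed ourselves make up a card (the numbers of one class's reactions, counted together) of this reaction's class: each is, as drawn, a [2+2] cycloreversion of a 4-alkylidene beta-lactone to two ketenes; these reactions all start from a beta-lactone with no group at position 3 and an exocyclic double bond at position 4 whose outer carbon bears either one group or methyl and a second group, a 4-isopropylidene beta-lactone with one group at position 3, or a 4-methylene beta-lactone with methyl and a second group at position 3. A barrier counts from the minimum at the reactant end of the path; all energies are electronic, at ωB97M-V/def2-TZVP//B3LYP-D3(BJ)/def2-SVP in the gas phase. 49.7 kcal/mol is the card's median barrier, and 45.1 kcal/mol to 54.1 kcal/mol holds eight of ten of its barriers. On its own members, one left out at a time, the card's estimate errs by 2.6 kcal/mol on the mean and stays within two kcal/mol for 52% of them. For this reaction, left out of the count, the card says 49.7 kcal/mol. This reaction's barrier from the calculation itself is 44.7 kcal/mol. Against the card's middle eight tenths this barrier lies under the span's lower end. By 5.0 kcal/mol the estimate is too high: a miss larger than the card's mean error, 2.6 kcal/mol. At the saddle point, C1-C7 spans 1.61 Å to 1.77 Å over the card's middle eight tenths, is estimated at 1.65 Å and calculated at 1.68 Å; C6-O8 spans 2.32 Å to 2.46 Å over the card's middle eight tenths, is estimated at 2.41 Å and calculated at 2.47 Å.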